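We begin with what the forecaster could see: two structures, the bonds that change, the level and the medium. It could see no number from the calculation. Here is what stands on our board: `CCOC(=O)[C:2]#[N+:7][O-:3].FC(F)(F)[C:4]#[C:5]C(F)(F)F>>CCOC(=O)[c:2]1[n:7][o:3][c:5](C(F)(F)F)[c:4]1C(F)(F)F`.

The step drawn here, read from left to right, is a 1,3-dipolar cycloaddition of a nitrile oxide to an alkyne.

Partner A is `CCOC(=O)[C:2]#[N+:7][O-:3]`, which bears C2, O3 and N7, and partner B is `FC(F)(F)[C:4]#[C:5]C(F)(F)F`, which bears C4 and C5.

Let us read the drawing slowly. In partner A, C2 carries the ester group and is joined to N7, and N7 is joined to O3; N7 bears the formal positive charge and O3 the formal negative one. In partner B, C4 and C5 are joined by the triple bond, and each carries a trifluoromethyl group. C2-C4 forms and O3-C5 forms. The product is a five-membered ring of C2, N7, O3, C5 and C4, with the ester group on C2 and a trifluoromethyl group on each of C4 and C5.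

Now we follow the forecaster. The forecaster reasoned that two pi bonds traded for two sigma bonds should make the step strongly exothermic. It expected an early transition state from that heat of reaction, with both forming bonds still long. The forecaster mistook C2 for the more nucleophilic end of the dipole, which in a nitrile oxide is the oxygen, and reasoned that C2-C4 should form ahead of O3-C5. It expected a shorter distance for C2-C4 than for O3-C5 at the transition state, with a figure for each.

The forecaster thought that the ester group would pull electron density out of the dipole and lower both of its frontier orbitals. The forecaster assumed that the two trifluoromethyl groups would make the alkyne a very poor donor but a good acceptor. It reasoned that both partners would then be electron poor, and that this mismatch should put the barrier above that of a plain alkyne with a simple nitrile oxide. It thought that the low empty orbital of the fluorinated alkyne would keep the step accessible. The forecaster concluded with one figure for the barrier in enthalpy.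

Now we turn to the calculation, and to the geometry of the saddle point. The path runs in one stage. We start with the carbon-carbon contact. The optimised structure has a C2-C4 distance of 2.28 Å at the transition state. The forecast of 2.20 Å for C2-C4 came out 0.08 Å too short, which counts as a hit. At the oxygen end of the dipole we write down an O3-C5 distance of 2.25 Å. The forecast of 2.32 Å for O3-C5 came out 0.07 Å too long, which counts as a hit. The finished ring has a C2-C4 distance of 1.43 Å at the product end of the path and an O3-C5 distance of 1.34 Å.

Distances alone leave open how far the bonding has come, and for that we go to bond orders. Here bond orders are Wiberg bond orders in the IAO basis and charges are IAO charges, at B3LYP-D3(BJ)/def2-SVP. On that scale the transition state has a C2-C4 bond order of 0.25 at the transition state and an O3-C5 bond order of 0.21. C2-C4 has covered 20% of the way to its product bond order, and O3-C5 has covered 17% of the way to its product bond order. On average the two forming bonds stand at 19% of their change in bond order, and the calculation assigns a synchronicity of 0.93 at the transition state. The blind forecast that the transition state would be early holds: this is an early transition state. Inside the partners, the same structure holds an N7-O3 bond order of 1.48 at the transition state, a C2-N7 bond order of 2.11 and a C4-C5 bond order of 2.54.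

Next we ask about the electrons passing between the partners. Partner A has given up 0.08 e of charge at the transition state, and partner B has taken up 0.08 e of charge at the transition state. For the frontier orbitals, the gap from the HOMO of partner B to the LUMO of partner A at B3LYP-D3(BJ)/def2-SVP, 7.7 eV, is larger than the gap from the HOMO of partner A to the LUMO of partner B at B3LYP-D3(BJ)/def2-SVP, 6.3 eV.

Before any energy goes on the board, we fix our terms: unless something else is named, an energy here is an enthalpy at ωB97M-V/def2-TZVP on geometries from B3LYP-D3(BJ)/def2-SVP in the gas phase and a barrier is counted from the separated molecules. Over the whole step we have a -86.6 kcal/mol reaction energy between the separate, relaxed molecules of the two sides, in enthalpy at ωB97M-V/def2-TZVP//B3LYP-D3(BJ)/def2-SVP in the gas phase.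

What does it take to reach the saddle point? The electronic distortion energy of partner B at B3LYP-D3(BJ)/def2-SVP in the gas phase, 9.1 kcal/mol, is smaller than that of partner A, 14.2 kcal/mol. The 14.2 kcal/mol of electronic energy to distort partner A, the 9.1 kcal/mol of electronic energy to distort partner B and the electronic interaction energy of -17.6 kcal/mol between them add up to the barrier of 5.7 kcal/mol in electronic energy above the separated molecules at B3LYP-D3(BJ)/def2-SVP in the gas phase.

One figure is still missing from our board. The calculation arrives at a barrier of 10.1 kcal/mol above the separated molecules, in enthalpy at ωB97M-V/def2-TZVP//B3LYP-D3(BJ)/def2-SVP in the gas phase. The blind forecast of 16.0 kcal/mol for the barrier in enthalpy above the separated molecules at ωB97M-V/def2-TZVP//B3LYP-D3(BJ)/def2-SVP in the gas phase came out 5.9 kcal/mol too high.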